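The bonds that change stand in `CCC[C:7]1=[C:10](C)[CH2:6][CH:9]=[CH:2][CH2:3]1>>CCC[c:7]1[c:10](C)[cH:6][cH:9][cH:2][cH:3]1.[H][H]`. H6-H3 forms. H6-C6 breaks. C3-H3 breaks. The step drawn here, read from left to right, is a loss of dihydrogen from a cyclohexa-1,4-diene to an arene.

What is the reactant? It is a six-membered carbon ring that runs C7, C10, C6, C9, C2, C3 and back to C7. Its double bonds are C10-C7 and C2-C9, and C6 and C3 are its two methylene carbons, which share no bond.

What sits at the reacting atoms? C6 bears H6 and one further hydrogen, and its ring neighbours are C10 and C9. C3 bears H3 and one further hydrogen, and its ring neighbours are C7 and C2. C10 carries a methyl group and C7 a propyl group, while C9 and C2 carry one hydrogen each.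

What do the products look like? H6 and H3 are joined to each other in dihydrogen, a molecule apart from the ring. In the arene, C6 and C3 each bear one hydrogen, and C6-C10, C6-C9, C7-C3 and C3-C2 gain double-bond character.

Every barrier is taken from the reactant at its lowest located minimum; the level is B3LYP-D3(BJ)/def2-SVP throughout, and the kind of energy is electronic; no structure was relaxed in a solvent model: each such model acts on the gas-phase geometries as they are.

This step has a barrier of 45.3 kcal/mol in the gas phase and one of 45.1 kcal/mol in a conductor-like polarizable continuum model of toluene, and the shift is -0.2 kcal/mol.

Among the steps counted for the class, 117 in all, the barrier shifts by a median of -0.2 kcal/mol, in eight of ten steps by -0.3 kcal/mol to -0.1 kcal/mol; this step, itself counted, lies within that span.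

With a further step of the class in view, the estimate of the barrier in the conductor-like model of toluene is the value in the gas phase less 0.2 kcal/mol, in most cases within 0.1 kcal/mol (so far does the span reach from its median); what the margin covers is the shift's spread among the counted steps, not a model's error.

Put to this step, the rule gives 45.3 kcal/mol less 0.2 kcal/mol, or 45.1 kcal/mol: to the tenth the barrier computed in the conductor-like model of toluene; without the 0.2 kcal/mol of the rule the gap is 0.2 kcal/mol.

How often such an estimate holds was counted on some computed cases of the class; for further cases it may hold less often.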